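How do two hydrogens get from the amine borane onto the carbonyl group, and where along that path does the transition state lie?

Let us take it patiently, and start at the reactant end of the path, with both partners as drawn: `C1CC1[NH2+:4][BH3-:3].CCC[CH:5]=[O:2]>>C1CC1[NH:4][BH2:3].CCC[CH2:5][OH:2]`. The step drawn here, read from left to right, is a transfer of two hydrogens from an amine borane to a carbonyl group. Read the left side atom by atom. In `C1CC1[NH2+:4][BH3-:3]`, N4 carries a three-membered carbon ring and is bonded to B3; N4 bears a formal positive charge and B3 a formal negative charge. N4 also holds H4, and B3 holds H3. In `CCC[CH:5]=[O:2]`, C5 is double-bonded to O2 and carries a chain of three carbons.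

Now compare the right side. The former H4 stands on O2 and the former H3 stands on C5, so two bonds form, H4-O2 and H3-C5, and two break, H4-N4 and B3-H3. C5-O2 drops to a single bond. Each hydrogen thus moves to one end of the carbonyl group, and N4 and B3 stay bonded to each other.

Two conventions before any number comes in. Unless the sentence names something else, read every energy as electronic energy at B3LYP-D3(BJ)/def2-SVP in the gas phase and every barrier as measured from the complex of the two partners. Also, by bond order is meant the Wiberg bond order in the IAO basis, by charge the IAO charge.

Where does the transition state lie? The transition state is reached at 41% of the stretch of the path in which the bonds change. Turn to the bonds at H4 and H3, as computed: at 41% of the stretch of the path in which the bonds change, the electronic energy at B3LYP-D3(BJ)/def2-SVP in the gas phase is 10.0 kcal/mol above the complex of the two partners, with H4-O2 at 1.36 Å (bond order 0.29), H3-C5 at 1.39 Å (0.42), H4-N4 at 1.15 Å (0.59), B3-H3 at 1.37 Å (0.52). How high is the barrier? The calculation gives a barrier of 10.0 kcal/mol above the complex of the two partners, in electronic energy at B3LYP-D3(BJ)/def2-SVP in the gas phase. Beside it stands a barrier of 14.1 kcal/mol above the complex of the two partners, in electronic energy at ωB97M-V/def2-TZVP//B3LYP-D3(BJ)/def2-SVP in the gas phase.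

Is this transition state early or late? Early or late is judged here by the bond orders: on average the four forming and breaking bonds have come 38% of their way at the transition state (early under 40%, late over 60%), which makes it early; the place on the way, in per cent of the stretch, is a second measure. Which of the two new bonds has come further there? At the transition state, H4-O2 is less advanced than H3-C5. How does the new bond at C5 stand against the old bond at N4? At the transition state, H3-C5 is further along than H4-N4. Do H4-O2 and H4-N4 change together, or one after the other? Along the path H4-O2 and H4-N4 change together.

Now read H4-O2 and H3-C5 once again in the calculation: at 100% of the stretch of the path in which the bonds change, the electronic energy at B3LYP-D3(BJ)/def2-SVP in the gas phase is 11.1 kcal/mol below the complex of the two partners, with H4-O2 at 0.97 Å (bond order 0.80), H3-C5 at 1.11 Å (0.90), H4-N4 at 1.92 Å (0.07), B3-H3 at 2.04 Å (0.05). The point at 100% of that stretch is not the path's end: its energy stands 4.9 kcal/mol above the minimum at the product end of the path. For the whole step the calculation finds a reaction energy that comes to -16.0 kcal/mol between the minima at the two ends of the path, in electronic energy at B3LYP-D3(BJ)/def2-SVP in the gas phase.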